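Student: Which bonds have to change on the way from left to right in `C[C:6](=[CH2:2])[C:4](c1cccc(Cl)c1)=[N+:9]=[N-:3]>>C[C:6]1=[C:4](c2cccc(Cl)c2)[N:9]=[N:3][CH2:2]1`?

Tutor: One bond has to be made, C2-N3, while C2-C6 and C4-N9 drop to single bonds and C6-C4 rises to a double bond. As drawn, from left to right, this step is a 1,5-electrocyclisation of a vinyldiazo compound to a 3H-pyrazole. The reactant holds an open chain of five atoms, C2, C6, C4, N9 and N3, with the methylene carbon C2 at one end and the terminal nitrogen N3 at the other. As drawn, N9 carries a formal positive charge and N3 a formal negative charge. C6 bears a methyl group, and C4 bears a phenyl ring with a chlorine meta to the point of attachment. The product carries no formal charge, and the two chain ends are joined in its five-membered ring. In that ring, C2 is a methylene carbon bonded to N3 and C6, and N9 and N3 are joined by a double bond. As its zero a barrier has the reactant at its lowest located minimum; every structure stays as optimised in the gas phase; a solvent model changes the energy alone; barriers are told in electronic energy, at B3LYP-D3(BJ)/def2-SVP. From a conductor-like polarizable continuum model of acetonitrile to the SMD (solvation model based on density) continuum model of acetonitrile this step's barrier goes from 23.1 kcal/mol to 22.5 kcal/mol, a shift of -0.6 kcal/mol with the change of model. Looking at all 97 counted steps of this class, the median of the shifts is -0.6 kcal/mol, and -0.7 kcal/mol to -0.3 kcal/mol is the span of eight in ten; this step belongs to those counted and lies within that span. As for a further step of this class, to get the barrier in the SMD model of acetonitrile, take 0.6 kcal/mol off the one in the conductor-like model of acetonitrile, plus or minus 0.3 kcal/mol (so far does the span reach from its median); such a margin leaves each model's own error aside. For the step at hand, 23.1 kcal/mol less 0.6 kcal/mol gives 22.5 kcal/mol, the very value computed in the SMD model of acetonitrile, to the tenth; without the 0.6 kcal/mol of the rule the gap is 0.6 kcal/mol.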